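Take the drawn step, `Brc1ccc([C:1]#[CH:3])cc1.C[B:5](Cl)[Cl:2]>>C[B:5](Cl)/[C:1](c1ccc(Br)cc1)=[CH:3]\[Cl:2]`, and look at what sits on the reacting atoms. C1 carries the bromophenyl ring, C3 carries its hydrogen, and the two are joined by a triple bond. B5 carries a methyl group and two chlorines, and one of those chlorines is Cl2. The step drawn here, read from left to right, is a haloboration of an alkyne, boron and the halogen adding to one side over four centres. Partner A is `[CH:3]#[C:1]c1ccc(Br)cc1`, which bears C1 and C3, and partner B is `C[B:5](Cl)[Cl:2]`, which bears Cl2 and B5.

What has to change? Read it off the right-hand side. Two bonds form, C1-B5 and C3-Cl2, and one breaks, B5-Cl2. C1-C3 is triple on the left and double on the right. The methyl group and the second chlorine stay on boron. That leaves you with three questions. How far has each bond come at the saddle point? Which partner gives electrons? And how high is the climb?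

Begin with the geometry. At the saddle point you find 1.74 Å for C1-B5 and 2.41 Å for C3-Cl2 and 1.96 Å for B5-Cl2 at the transition state. The starting molecule has a B5-Cl2 distance of 1.77 Å at the reactant end of the path.

Now the bonding. Charges are IAO charges and bond orders are Wiberg bond orders in the IAO basis, at B3LYP-D3(BJ)/def2-SVP. How far has each bond come? C1-B5 has made 63% of its change in bond order at the transition state, C3-Cl2 has made 25% of its change in bond order, and B5-Cl2 has made 36% of its change in bond order. What about the sequence? Along the path C3-Cl2 lags behind C1-B5, and along the path C3-Cl2 and B5-Cl2 change together. And the position between the two ends? The saddle point is central, and along the path the bonds change in one stage. Which partner gives electrons, then? Partner A has given up 0.27 e of charge at the transition state.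

Now the climb. What follows is electronic energy at ωB97M-V/def2-TZVP on geometries from B3LYP-D3(BJ)/def2-SVP in the gas phase, with each barrier counted from the separated molecules, wherever nothing else is named. The calculation gives a barrier that comes to 20.6 kcal/mol in electronic energy above the separated molecules at ωB97M-V/def2-TZVP//B3LYP-D3(BJ)/def2-SVP in the gas phase. What does it cost to bend each partner into shape? The electronic distortion energy of partner B at B3LYP-D3(BJ)/def2-SVP in the gas phase, 28.1 kcal/mol, is larger than that of partner A, 16.3 kcal/mol. Against that cost stands an electronic interaction energy of -27.4 kcal/mol between the two distorted partners at the transition state at B3LYP-D3(BJ)/def2-SVP in the gas phase. Where does the step end? It closes with a reaction energy that comes to -12.2 kcal/mol in electronic energy between the separate, relaxed molecules of the two sides at ωB97M-V/def2-TZVP//B3LYP-D3(BJ)/def2-SVP in the gas phase.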